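`FC(F)(F)/[CH:6]=[CH:1]/[CH2:7][O:4][CH:2]=[CH2:5]>>FC(F)(F)[C@H:6]([CH2:5][CH:2]=[O:4])[CH:1]=[CH2:7]`

`C[Si](C)(C)/[CH:6]=[CH:1]/[CH2:7][O:4][CH:2]=[CH2:5]>>C[Si](C)(C)[C@@H:6]([CH2:5][CH:2]=[O:4])[CH:1]=[CH2:7]`

Each of the two reactions drawn here, read from left to right, is a Claisen-type [3,3]-sigmatropic rearrangement of an allyl vinyl or allyl aryl ether, sulfide or amine.

In the trifluoromethyl member and the trimethylsilyl member alike, the reacting frame is the same: a vinyl group made of C5 and C2 is joined through O4 to the methylene carbon C7, and C7 is joined to C1, which carries a double bond to C6. In both reactions the new carbon-carbon bond C5-C6 forms and the carbon-oxygen bond O4-C7 breaks. C2-O4 rises to a double bond, as does C7-C1, while C5-C2 and C1-C6 each drop to a single bond. The six atoms C5, C2, O4, C7, C1 and C6 make up the ring of reacting atoms, which has the boat shape in both transition states. The one group that is changed stands on C6, an atom that gains a bond: a trifluoromethyl group in one member, a trimethylsilyl group in the other. Each product is an aldehyde, with C2 doubly bonded to O4. Its methylene carbon C5 links C2 to C6, and C6 holds the changed group, a hydrogen and a terminal vinyl group made of C1 and C7.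

The kind of energy and the medium stay the same throughout: electronic energy, in the gas phase; no structure is optimised anew for either level: the geometries are those of B3LYP-D3(BJ)/def2-SVP; a barrier means, for both members, the height above the reactant at its lowest located minimum; no lower barrier is named where the two lie within 1.0 kcal/mol.

At M06-2X/def2-TZVP one finds a barrier of 41.0 kcal/mol for the trifluoromethyl member and of 38.7 kcal/mol for the trimethylsilyl member: the two lie 2.3 kcal/mol apart, and the trimethylsilyl member has the lower barrier.

At ωB97M-V/def2-TZVP the barrier is 39.8 kcal/mol for the trifluoromethyl member and 37.1 kcal/mol for the trimethylsilyl member: the trimethylsilyl member has the lower barrier, by 2.7 kcal/mol.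

The trifluoromethyl member's barrier moves by -1.2 kcal/mol from M06-2X/def2-TZVP to ωB97M-V/def2-TZVP, the trimethylsilyl member's by -1.6 kcal/mol: the gap (the trimethylsilyl member's barrier less the trifluoromethyl member's) goes from -2.3 kcal/mol to -2.7 kcal/mol and so moves by 0.4 kcal/mol.

Taking the counted pairs of the class together, 1,459 pairs of 1,490 reactions, by size, the median move is 1.2 kcal/mol for a barrier and 0.2 kcal/mol for a gap, and eight gaps of ten move by 0.4 kcal/mol or less; 820 of the pairs have a gap that is called at M06-2X/def2-TZVP: at ωB97M-V/def2-TZVP the order is kept in 753 of these, turned round in none and too close to call in 67; the count takes in this pair too.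

When a further pair of the class is taken up, the gap at ωB97M-V/def2-TZVP is estimated as the gap at M06-2X/def2-TZVP, plus or minus 0.4 kcal/mol in eight cases of ten; against a gap's 0.2 kcal/mol, a barrier's own median move is 1.2 kcal/mol: twice as much or more; none of these numbers says how accurate either level is.

This pair's gap moves by 0.4 kcal/mol, within the allowance of 0.4 kcal/mol; the order of the two holds, with the trimethylsilyl member the lower at M06-2X/def2-TZVP as at ωB97M-V/def2-TZVP.

How often such an estimate holds was counted on some computed cases of the class; for further cases it may hold less often.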